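At the reactant end of the path, before any bond has started to change, the molecule is `CC(=O)c1ccc([C:9](=[CH2:1])[CH2:8][O:6][C:5](C)=[S:2])cc1`. Its reacting chain can be traced atom by atom. The methylene end C1 is joined by a double bond to C9, and C9 is joined by a single bond to the methylene carbon C8. C8 is bonded to the oxygen O6, O6 to the carbon C5, and C5 by a double bond to the sulfur S2. At the other end of the path stands `CC(=O)c1ccc([C:9]([CH2:1][S:2][C:5](C)=[O:6])=[CH2:8])cc1`. The step drawn here, read from left to right, is a concerted [3,3] rearrangement of an O-allylic thiono compound to the S-allylic thiolo compound.

Set side by side, the two drawings differ in the bonding of six atoms: C1, C9, C8, O6, C5 and S2. One new bond forms and one breaks. S2-C1 forms, joining the sulfur to the carbon that was the methylene end of the alkene in the reactant. O6-C8 breaks, parting the oxygen from its carbon. The two drawn double bonds change places as well. S2-C5 drops to a single bond, and C5-O6 rises to a double bond. The thiocarbonyl group of the reactant thus gives way to a carbonyl group bonded to sulfur. On the carbon side, C9-C1 drops to a single bond, and C8-C9 rises to a double bond. C8 is therefore the methylene end of the alkene in the product. The two heteroatoms exchange roles: O6 starts with two single bonds and ends with a double bond, and S2 starts with a double bond and ends with two single bonds.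

The reacting atoms carry few groups. C1 and C8 each bear two hydrogens in both drawings. C9, the middle atom of the three-carbon unit, bears an aryl group: a benzene ring with an acetyl group at the position para to C9. C5, the middle atom of the unit formed by O6, C5 and S2, bears a methyl group. The aryl ring and its acetyl group are drawn alike on both sides. At the saddle point the reacting atoms form a ring of six atoms, in a chair shape.

At B3LYP-D3(BJ)/def2-SVP in the gas phase: electronic energies, counted from the minimum at the reactant end of the path; a bond's progress is the share made of its change in Wiberg bond order between the path's two ends. The barrier comes to 28.9 kcal/mol, the reaction energy to -11.7 kcal/mol. The saddle point in numbers: S2-C1 2.57 Å (bond order 0.31) and O6-C8 1.88 Å (bond order 0.44). 41%: so far, on the mean, the two forming and breaking bonds have come at the saddle point; over 205 steps of the class, computed alike, the median is 42%, and the middle eight tenths run from 40% to 44%: this step lies at the lower edge of that span, within a point of its end. These steps split at their median reaction energy, -11.7 kcal/mol: the more downhill half has its saddle points at a median of 41%, the other half at 43%: 2 points apart, the more downhill half the less far along, but step by step the tie is weak (a correlation of +0.47 between reaction energy and progress; under +0.50): in this class the two halves do not part clearly; this step is of the more downhill half. Three classes computed alike, in the order of their median reaction energies, each with that median and with the median of how far the bonds have come at its saddle points: 179 steps of the kind an epoxidation of an alkene by a peracid (the Prilezhaev reaction): -53.6 kcal/mol, 27%; this step's own class, 205 steps: -11.7 kcal/mol, 42%; 181 steps of the kind a 1,3-silyl shift of an allylsilane: +4.2 kcal/mol, 51%. In 0 of every 100 steps of this step's class the bond that stands in S2-C1's place is further along at the saddle point than the one in O6-C8's, in 77 the other way round; in 23 the two are level or no call can be made; for this step no call can be made. Within 2 points of the median of this step's class: there lie eight of ten or more of its steps, and so much a next step of the class has to allow for.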